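`C[N:7]([C:8](c1cccc(C#N)c1)=[O:4])[SiH:2](C)C>>C/[N:7]=[C:8](\c1cccc(C#N)c1)[O:4][SiH:2](C)C`

`C[N:7]([CH:8]=[O:4])[SiH:2](C)C>>C/[N:7]=[CH:8]/[O:4][SiH:2](C)C`

One class holds both reactions shown: taken from left to right as drawn, either one is a 1,3-shift of a silyl group from nitrogen to oxygen.

Both members carry the same reacting atoms: a silicon atom Si2 with two methyl groups and one hydrogen, a nitrogen atom N7 with one methyl group, a carbon atom C8 and an oxygen atom O4. On the left-hand side of each reaction stands a single molecule in which N7 is bonded to Si2 and to C8, and C8 is double-bonded to O4: an amide with the silyl group on its nitrogen. On the right-hand side stands a single molecule of the same atoms, in which Si2 is bonded to O4, O4 to C8, and C8 is double-bonded to N7. The right-hand side has the Si2-O4 bond, absent on the left-hand side, and the Si2-N7 bond is gone. N7-C8 rises to a double bond, and C8-O4 drops to a single bond. The one group that is changed is the group on C8. In the 3-cyanophenyl member it is a benzene ring bonded to C8 through one ring carbon, with a cyano group at the meta position to that carbon; in the hydrogen member it is a single hydrogen atom. On both sides of each reaction this group stands on C8, itself an atom whose bonds change, and next to N7 and O4, while the cyano group of the 3-cyanophenyl member lies further off, on the ring.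

Structures are not part of the comparison: reactants and products are those of B3LYP-D3(BJ)/def2-SVP, and so are the harmonic frequencies; neither the level nor the medium changes: each number is a reaction energy at B3LYP-D3(BJ)/def2-SVP in the gas phase; a reaction energy is, for both members, the difference between the reactant and the product, each at its lowest located minimum, left-hand side subtracted from right-hand side; two reaction energies within 1.0 kcal/mol of each other are too close to call; otherwise the more negative one is named as the lower; the conditions behind a free energy are an ideal gas at 1 atm for each molecule, and 298.15 K.

The 3-cyanophenyl member has a reaction energy of 3.4 kcal/mol in electronic energy, the hydrogen member one of 4.7 kcal/mol; the two differ by 1.3 kcal/mol, with the 3-cyanophenyl member the lower.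

In free energy the 3-cyanophenyl member shows a reaction energy of 2.8 kcal/mol, the hydrogen member one of 4.5 kcal/mol: a difference of 1.7 kcal/mol, and the 3-cyanophenyl member lies lower.

Subtracting the 3-cyanophenyl member's reaction energy from the hydrogen member's gives the energy of a formal exchange: the hydrogen member's reaction forwards, the 3-cyanophenyl member's backwards.

On going from electronic energy to free energy the reaction energy of the 3-cyanophenyl member shifts by -0.6 kcal/mol, the one of the hydrogen member by -0.2 kcal/mol; the difference between the two changes by 0.4 kcal/mol, from +1.3 kcal/mol to +1.7 kcal/mol.

In this class, where 216 pairs of 160 reactions are counted, 0.5 kcal/mol is the median size of a difference's change, 0.9 kcal/mol that of a reaction energy's shift; in eight pairs out of ten the change is 1.0 kcal/mol or less; of 95 pairs with a lower member in electronic energy, that member is still the lower in free energy in 66, the other one in none, and the call is too close in 29; this pair was itself counted for the class.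

For one more pair from the class, take the difference in free energy to be its value in electronic energy: within 1.0 kcal/mol of that value eight times out of ten; of the 95 ranked pairs the ranking survives in 66; one reaction energy alone shifts by 0.9 kcal/mol in the median, more than the 0.5 kcal/mol of a difference but short of double; agreement between the two settings is counted; the accuracy of the harmonic treatment is a separate matter.

This pair's own difference changes by 0.4 kcal/mol between the two settings, within the rule's 1.0 kcal/mol; in electronic energy as in free energy, the lower reaction energy belongs to the 3-cyanophenyl member.

How often such an estimate holds was counted on some computed cases of the class; for further cases it may hold less often.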